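`C[NH+:1](C)[C:6](=C(Cl)Cl)[O-:2].[OH2:5]`

Four bonds have to change in this step: H1-O5 and O2-H5 form, while H1-N1 and O5-H5 break. The reaction as drawn is `C[NH+:1](C)[C:6](=C(Cl)Cl)[O-:2].[OH2:5]>>C[N:1](C)[C:6](=C(Cl)Cl)[OH:2].[OH2:5]`. As drawn, from left to right, this step is a proton transfer step of an addition of a nitrogen nucleophile to a heterocumulene (the proton moves in the zwitterion over one relay molecule).

Start with the left side. N1 carries two methyl groups and the proton H1, it has a formal plus charge, and it is bonded to C6. O2 is bonded to the same C6 and has a formal minus charge. C6 also has a double bond to a carbon with two chlorines on it. The other reactant is one water, with H5 on its oxygen O5. Now the right side. N1 is neutral and has lost H1, O2 is neutral and carries the former H5, and O5 holds the former H1 where it held H5. So the water takes one proton from N1 and gives a different one to O2, and a water molecule comes out again.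

A working chemist wants to know the height of the top, where it sits, and how the four bonds share the work. Those answers need two conventions. Unless the sentence names something else, read every energy as electronic energy at B3LYP-D3(BJ)/ma-def2-SVP (with p functions on hydrogen) in a conductor-like polarizable continuum model of water and every barrier as measured from the complex of the two partners; the geometries were optimised in that medium too. Bond orders are Wiberg bond orders in the IAO basis and charges are IAO charges.

Where does the transition state lie? The transition state is reached at 43% of the stretch of the path in which the bonds change. Look at H1 and H5 at that point: 43% of the way along the stretch of the path in which the bonds change, the electronic energy at B3LYP-D3(BJ)/ma-def2-SVP (with p functions on hydrogen) in a conductor-like polarizable continuum model of water lies 10.5 kcal/mol above the complex of the two partners; H1-O5 measures 1.27 Å (bond order 0.40), O2-H5 measures 1.16 Å (0.48), H1-N1 measures 1.24 Å (0.48), O5-H5 measures 1.26 Å (0.40).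

How high is the climb to it? The computed profile shows a barrier that comes to 10.5 kcal/mol above the complex of the two partners, in electronic energy at B3LYP-D3(BJ)/ma-def2-SVP (with p functions on hydrogen) in a conductor-like polarizable continuum model of water. Beside it stands a barrier that comes to 11.2 kcal/mol above the complex of the two partners, in electronic energy at ωB97M-V/def2-TZVP//B3LYP-D3(BJ)/ma-def2-SVP (with p functions on hydrogen) in a conductor-like polarizable continuum model of water.

Which of the two new bonds, O2-H5 or H1-O5, has come further at the top? At the transition state, O2-H5 is further along than H1-O5. How does O5-H5 stand against H1-O5 at the same place? At the transition state, O5-H5 is further along than H1-O5. Is this transition state early or late? Early or late is judged here by the bond orders: on average the four forming and breaking bonds have come 49% of their way at the transition state (early under 40%, late over 60%), which makes it central; the place on the way, in per cent of the stretch, is a second measure.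

Do O2-H5 and O5-H5, the two bonds at H5, change together or one after the other? Along the path O2-H5 and O5-H5 change together. Where on the stretch do they reach the midpoint of their change? O2-H5 has made half of its change by 40% of the stretch of the path in which the bonds change, and O5-H5 has made half of its change by 41% of that stretch. And H1-O5 and H1-N1, the two bonds at H1? H1-O5 has made half of its change by 46% of that stretch, and H1-N1 has made half of its change by 47% of that stretch.

Past the top, the bonds to watch are H1-N1 and O5-H5, the two that break. 76% of the way along the stretch of the path in which the bonds change, the electronic energy at B3LYP-D3(BJ)/ma-def2-SVP (with p functions on hydrogen) in a conductor-like polarizable continuum model of water lies 1.6 kcal/mol above the complex of the two partners; H1-O5 measures 1.00 Å (bond order 0.73), O2-H5 measures 1.00 Å (0.69), H1-N1 measures 1.72 Å (0.14), O5-H5 measures 1.59 Å (0.17). From the point at 76% of that stretch the energy has 2.8 kcal/mol yet to fall to the minimum at the product end of the path. The calculation gives a -1.2 kcal/mol reaction energy between the minima at the two ends of the path, in electronic energy at B3LYP-D3(BJ)/ma-def2-SVP (with p functions on hydrogen) in a conductor-like polarizable continuum model of water.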